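Note to self, reacting atoms as drawn in `COC(=O)[N-:8]/[N+:6](C)=[N:5]/C.COC[C:9]#[CH:7]>>COC[C:9]1=[CH:7][N:5](C)[N:6](C)[N:8]1C(=O)OC`: in the left-hand molecule N8 carries a methyl ester group, N6 and N5 carry a methyl group each, and in the alkyne C9 carries a methoxymethyl group while C7 bears a hydrogen.

The step drawn here, read from left to right, is a 1,3-dipolar cycloaddition of an azimine to an alkyne.

Two molecules stand on the left and one on the right. The azimine is an open chain of three nitrogens, N8, N6 and N5, with a formal minus on N8, a formal plus on N6, and N5-N6 drawn as a double bond. The alkyne is a small ether with its triple bond, C7-C9, at the chain end. The product is one neutral five-membered ring of three adjacent nitrogens and two carbons, with no formal charge on any atom.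

N5-C7 and N8-C9 are the two new bonds. N8, with its ester group, is now bound to C9, the carbon with the methoxymethyl group, and N5 is bound to C7, the carbon with the hydrogen. No bond breaks outright as drawn: N5-N6 drops to a single bond, and C7-C9 is a double bond in the ring.

One set of geometries, optimised at B3LYP-D3(BJ)/def2-SVP, serves both levels; each reaction energy is taken between the separate, relaxed molecules of the two sides; electronic energies in the gas phase are used throughout.

This step's reaction energy reads -62.8 kcal/mol at M06-2X/def2-TZVP and -64.2 kcal/mol at ωB97M-V/def2-TZVP; that is a shift of -1.4 kcal/mol.

For this class (413 counted steps), the median shift is -2.8 kcal/mol, with eight of ten between -3.7 kcal/mol and -1.8 kcal/mol; this step is among those counted and lies over that span.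

For a further step in this class, the class's rule gives that step's reaction energy at ωB97M-V/def2-TZVP as the one at M06-2X/def2-TZVP less 2.8 kcal/mol, with a margin of 1.0 kcal/mol, that span's farthest reach from its median; it is the shift's spread that the margin measures: how near either level comes to the true value is another matter.

On this step: -62.8 kcal/mol less 2.8 kcal/mol gives -65.6 kcal/mol, where ωB97M-V/def2-TZVP gives -64.2 kcal/mol; the difference, 1.4 kcal/mol, is outside the margin.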